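`[H]/N=C(\N)[N@H+:7]([O-:2])[CH2:5]C.[H][H]`

Four bonds to deal with. C5-Ha forms and O2-Hb forms. C5-N7 breaks and Ha-Hb breaks. I write the whole step down to keep the atoms straight: `[H]/N=C(\N)[N@H+:7]([O-:2])[CH2:5]C.[H][H]>>C[CH3:5].[H]/N=C(\N)[NH:7][OH:2]`.

I read the reactants. In `[H]/N=C(\N)[N@H+:7]([O-:2])[CH2:5]C` the nitrogen N7 carries a formal positive charge. It is bonded to the oxide oxygen O2, which carries the formal negative charge, and to the methylene carbon C5 of the ethyl group. The other reactant is dihydrogen, `[H][H]`.

Now I hand out the two hydrogen atoms. Ha goes to C5, and the ethyl group leaves as ethane, `CC`. Hb goes to O2. What remains is `[H]/N=C(\N)[NH:7][OH:2]`, where N7 keeps its own hydrogen and O2 is now part of a hydroxyl group. The formal charges on N7 and O2 are gone in the product as drawn.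

All four changes belong to the same step. I have a saddle point and minima on both sides of it. I need a convention before I touch an energy: unless something else is named, an energy here is an electronic energy at B3LYP-D3(BJ)/def2-SVP in the gas phase, and a barrier is counted from the separated molecules. The geometries were optimised at B3LYP-D3(BJ)/def2-SVP, and every other level is a single point on them.

How high is the barrier at the geometry's own level? For the climb the calculation gives a 42.9 kcal/mol barrier in electronic energy above the separated molecules at B3LYP-D3(BJ)/def2-SVP in the gas phase. And where does the step end? The computed balance is a reaction energy of -31.1 kcal/mol in electronic energy between the separate, relaxed molecules of the two sides at B3LYP-D3(BJ)/def2-SVP in the gas phase.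

What does the dispersion term do here? I take it out and find a 45.1 kcal/mol barrier in electronic energy above the separated molecules at B3LYP/def2-SVP//B3LYP-D3(BJ)/def2-SVP in the gas phase. Put as a shift, at B3LYP-D3(BJ)/def2-SVP, in electronic energy, the D3(BJ) dispersion term lowers the barrier, counted from the separated molecules, by 2.2 kcal/mol. The product side then comes with a reaction energy of -35.0 kcal/mol in electronic energy between the separate, relaxed molecules of the two sides at B3LYP/def2-SVP//B3LYP-D3(BJ)/def2-SVP in the gas phase.

Next level by name. What does it make of the same saddle point? The single points yield a 56.6 kcal/mol barrier in electronic energy above the separated molecules at M06-2X/def2-TZVP//B3LYP-D3(BJ)/def2-SVP in the gas phase. Against the geometry's own level, in electronic energy in the gas phase, the change from B3LYP-D3(BJ)/def2-SVP to M06-2X/def2-TZVP//B3LYP-D3(BJ)/def2-SVP raises the barrier, counted from the separated molecules, by 13.7 kcal/mol. For the two sides I get a reaction energy of -31.2 kcal/mol in electronic energy between the separate, relaxed molecules of the two sides at M06-2X/def2-TZVP//B3LYP-D3(BJ)/def2-SVP in the gas phase.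

One level is left. How high is the barrier there? I obtain a 54.7 kcal/mol barrier in electronic energy above the separated molecules at ωB97M-V/def2-TZVP//B3LYP-D3(BJ)/def2-SVP in the gas phase. The two sides are separated by a reaction energy of -32.3 kcal/mol in electronic energy between the separate, relaxed molecules of the two sides at ωB97M-V/def2-TZVP//B3LYP-D3(BJ)/def2-SVP in the gas phase. As for the shift, in electronic energy in the gas phase, the change from B3LYP-D3(BJ)/def2-SVP to ωB97M-V/def2-TZVP//B3LYP-D3(BJ)/def2-SVP raises the barrier, counted from the separated molecules, by 11.9 kcal/mol.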